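Which bonds have to be made and which broken in `CC[C:2]#[N+:9][CH2-:6].C[C:1]#[C:3]c1cccc(C#N)c1>>CC[C:2]1=[N:9][CH2:6][C:3](c2cccc(C#N)c2)=[C:1]1C`? C2-C1 and C6-C3 are the new bonds, and no bond is drawn as breaking. C1-C3, a triple bond in the alkyne, stands as a double bond in the product, and C2-N9 likewise drops from a triple to a double bond. C1 carries the methyl group, C3 the aryl ring with its cyano group, and C2 the ethyl group. The product holds a ring of five atoms: C2, N9, C6, C3 and C1.

The step drawn here, read from left to right, is a 1,3-dipolar cycloaddition of a nitrile ylide to an alkyne.

How high is the barrier to this step, and how much energy separates its two sides? The saddle point and the minima on both sides were optimised at B3LYP-D3(BJ)/def2-SVP, and every other level here is a single point on those geometries. What follows is electronic energy at B3LYP-D3(BJ)/def2-SVP in the gas phase, with each barrier counted from the separated molecules, wherever nothing else is named. The step has a barrier of 4.9 kcal/mol above the separated molecules, in electronic energy at B3LYP-D3(BJ)/def2-SVP in the gas phase. Beside it stands a reaction energy that comes to -90.9 kcal/mol between the separate, relaxed molecules of the two sides, in electronic energy at B3LYP-D3(BJ)/def2-SVP in the gas phase.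

What happens with a change of basis set alone? Take B3LYP-D3(BJ)/6-31G(d). Here the step has a barrier of 3.6 kcal/mol above the separated molecules, in electronic energy at B3LYP-D3(BJ)/6-31G(d)//B3LYP-D3(BJ)/def2-SVP in the gas phase. Beside it stands a reaction energy that comes to -94.4 kcal/mol between the separate, relaxed molecules of the two sides, in electronic energy at B3LYP-D3(BJ)/6-31G(d)//B3LYP-D3(BJ)/def2-SVP in the gas phase. Set against the geometry's own level, from B3LYP-D3(BJ)/def2-SVP to B3LYP-D3(BJ)/6-31G(d)//B3LYP-D3(BJ)/def2-SVP the barrier, counted from the separated molecules, falls by 1.3 kcal/mol; both barriers are in electronic energy in the gas phase.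

And with the other basis set under the same name of functional, B3LYP-D3(BJ)/def2-TZVP? The step now shows a barrier of 6.7 kcal/mol above the separated molecules, in electronic energy at B3LYP-D3(BJ)/def2-TZVP//B3LYP-D3(BJ)/def2-SVP in the gas phase. With it comes a reaction energy that comes to -85.3 kcal/mol between the separate, relaxed molecules of the two sides, in electronic energy at B3LYP-D3(BJ)/def2-TZVP//B3LYP-D3(BJ)/def2-SVP in the gas phase. Against the geometry's own level, from B3LYP-D3(BJ)/def2-SVP to B3LYP-D3(BJ)/def2-TZVP//B3LYP-D3(BJ)/def2-SVP the barrier, counted from the separated molecules, rises by 1.8 kcal/mol; both barriers are in electronic energy in the gas phase.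

What does another functional give on the basis set met above, at M06-2X/6-31G(d)? The step has a barrier of 6.1 kcal/mol above the separated molecules, in electronic energy at M06-2X/6-31G(d)//B3LYP-D3(BJ)/def2-SVP in the gas phase. With it comes a reaction energy that comes to -97.5 kcal/mol between the separate, relaxed molecules of the two sides, in electronic energy at M06-2X/6-31G(d)//B3LYP-D3(BJ)/def2-SVP in the gas phase. Measured against the optimisation level, from B3LYP-D3(BJ)/def2-SVP to M06-2X/6-31G(d)//B3LYP-D3(BJ)/def2-SVP the barrier, counted from the separated molecules, rises by 1.2 kcal/mol; both barriers are in electronic energy in the gas phase.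

Two levels remain. What does ωB97X-D/6-311+G(d,p) give? The step shows a barrier of 8.2 kcal/mol above the separated molecules, in electronic energy at ωB97X-D/6-311+G(d,p)//B3LYP-D3(BJ)/def2-SVP in the gas phase. Beside it stands a reaction energy that comes to -95.8 kcal/mol between the separate, relaxed molecules of the two sides, in electronic energy at ωB97X-D/6-311+G(d,p)//B3LYP-D3(BJ)/def2-SVP in the gas phase. Against the optimisation level, from B3LYP-D3(BJ)/def2-SVP to ωB97X-D/6-311+G(d,p)//B3LYP-D3(BJ)/def2-SVP the barrier, counted from the separated molecules, rises by 3.3 kcal/mol; both barriers are in electronic energy in the gas phase.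

And ωB97M-V/def2-TZVP, the remaining one? The step has a barrier of 8.2 kcal/mol above the separated molecules, in electronic energy at ωB97M-V/def2-TZVP//B3LYP-D3(BJ)/def2-SVP in the gas phase. With it comes a reaction energy that comes to -95.0 kcal/mol between the separate, relaxed molecules of the two sides, in electronic energy at ωB97M-V/def2-TZVP//B3LYP-D3(BJ)/def2-SVP in the gas phase. Against the optimisation level once more, from B3LYP-D3(BJ)/def2-SVP to ωB97M-V/def2-TZVP//B3LYP-D3(BJ)/def2-SVP the barrier, counted from the separated molecules, rises by 3.3 kcal/mol; both barriers are in electronic energy in the gas phase.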